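`O=c1o[cH:8][c:6](-c2ccccc2)[cH:4][cH:1]1.FC(F)[C:9]#[CH:5]>>O=C1O[C@@H:8]2[C:6](c3ccccc3)=[CH:4][C@H:1]1[C:9](C(F)F)=[CH:5]2`

`O=c1o[cH:8][c:6](-c2ccccc2)[cH:4][cH:1]1.[CH:9]#[CH:5]>>O=C1O[C@H:8]2[C:6](c3ccccc3)=[CH:4][C@@H:1]1[CH:9]=[CH:5]2`

One class holds both reactions shown: taken from left to right as drawn, either one is a Diels-Alder reaction of a 2-pyrone with an alkyne.

Both members start from the same pyrone, `O=c1[cH:1][cH:4][c:6](-c2ccccc2)[cH:8]o1`: a six-membered ring of the carbonyl carbon, the ring oxygen, C8, C6, C4 and C1, with a phenyl group on C6. Keep the two ends straight: C1 is the ring carbon next to the carbonyl carbon, C8 the one next to the ring oxygen. The partner on the left is an alkyne with C9 triple-bonded to C5: `[CH:5]#[C:9]C(F)F` in the difluoromethyl member, `[CH:9]#[CH:5]` in the hydrogen member. Each right-hand side is one bicyclic molecule. Two bonds form, C1-C9 and C8-C5, and nothing is drawn as breaking. C4-C6 rises to a double bond, C1-C4 and C6-C8 drop to single bonds, and C9-C5 is drawn as a double bond on the right. C1 and C8 are now bridgeheads, linked by three two-atom bridges: the carbonyl carbon with the ring oxygen, C4 with C6, and C9 with C5. The one changed group sits on C9: a difluoromethyl group in the difluoromethyl member, a hydrogen atom in the hydrogen member. C9 is an atom whose bonds change, and the group stands directly on it on both sides: on an alkyne carbon on the left, on a double-bonded carbon attached to bridgehead C1 on the right.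

Neither the kind of energy nor the level changes: each number is an electronic reaction energy at B3LYP-D3(BJ)/def2-SVP; which member has the lower, that is the more negative, reaction energy is said only for differences above 1.0 kcal/mol; right-hand side less left-hand side, taken between the separate, relaxed molecules of the two sides: that is either member's reaction energy; reactants and products keep their gas-phase structures, and the solvent model is applied to these in a single-point calculation.

The reaction energies in the gas phase are -44.8 kcal/mol (the difluoromethyl member) and -40.3 kcal/mol (the hydrogen member): a difference of 4.5 kcal/mol, and the difluoromethyl member lies lower.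

The difluoromethyl member has a reaction energy of -43.1 kcal/mol in a conductor-like polarizable continuum model of acetonitrile, the hydrogen member one of -38.2 kcal/mol: the difluoromethyl member is lower in reaction energy by 4.9 kcal/mol.

Run the hydrogen member's reaction forwards and the difluoromethyl member's backwards, on paper: the energy of that exchange is the hydrogen member's reaction energy less the difluoromethyl member's.

The step from the gas phase to the conductor-like model of acetonitrile changes the reaction energy of the difluoromethyl member by +1.7 kcal/mol and that of the hydrogen member by +2.1 kcal/mol; the difference was +4.5 kcal/mol and becomes +4.9 kcal/mol: a change of 0.4 kcal/mol.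

From 315 reactions of this class 533 pairs were formed and counted: a reaction energy shifts by 2.0 kcal/mol in the median, a difference by 0.5 kcal/mol (sizes only); eight in ten differences change by 0.9 kcal/mol at most; a lower member can be named in the gas phase in 414 pairs: in the conductor-like model of acetonitrile the same member is lower in 383, the other in none, and the call is too close in 31; this pair was itself counted.

On a further pair from this class, estimate the difference in the conductor-like model of acetonitrile by the one in the gas phase; eight times out of ten the two lie within 0.9 kcal/mol; the ranking is kept in 383 of 414 ranked pairs; for a single reaction energy the median shift is 2.0 kcal/mol, two times the difference's 0.5 kcal/mol or more; agreement between the two settings is counted; the accuracy of the continuum model is a separate matter.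

For this pair the rule is off by 0.4 kcal/mol, a miss within the 0.9 kcal/mol that covers eight pairs in ten; the difluoromethyl member stays the lower member, in the gas phase and in the conductor-like model of acetonitrile.

How often such an estimate holds was counted on some computed cases of the class; for further cases it may hold less often.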